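Look at the reacting atoms and the groups on them in the reaction as drawn: `C[C:9](C)=[O+:1][O-:5].CCC(=O)C[SH:2]>>CCC(=O)C[S:2][C:9](C)(C)[O:1][OH:5]`. The step drawn here, read from left to right, is an addition of the S-H bond of a single thiol molecule across a carbonyl oxide, computed in the gas phase.

What do you see at C9? It carries two methyl groups and a double bond to O1, which bears a formal plus charge. O1 in turn holds O5, the terminal oxygen, with a formal minus charge. That is the carbonyl oxide on the left. And the other molecule? It is a thiol: S2 carries H2 and a methylene carbon, and that methylene stands next to a ketone carbonyl with an ethyl group on its other side. On the right you have a single molecule carrying no formal charges. Which bonds are new? You find two: C9-S2 joins the two molecules, and O5-H2 is the new bond at the terminal oxygen. Which bond is gone? S2-H2 breaks, and H2 passes from S2 to O5. C9-O1 drops to a single bond. In the product, C9 bears its two methyl groups, O1 and S2, S2 is a sulfide sulfur between C9 and the methylene carbon, and O1, O5 and H2 make up a hydroperoxide group on C9.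

The geometries come from B3LYP-D3(BJ)/def2-SVP and stay the same at both levels; all energies are electronic energies in the gas phase; by reaction energy is meant the difference between the separate, relaxed molecules of the two sides. At B3LYP/def2-SVP this step's reaction energy is -38.2 kcal/mol; at B3LYP-D3(BJ)/def2-SVP it is -45.6 kcal/mol: the reaction energy shifts by -7.4 kcal/mol. Among the 92 steps counted for this class, the shift has a median of -8.5 kcal/mol, eight of ten from -9.9 kcal/mol to -7.4 kcal/mol; this step, one of those counted, lies at the upper end of that span. On a further step of the class, take 8.5 kcal/mol off the value at B3LYP/def2-SVP, and the result estimates that step's reaction energy at B3LYP-D3(BJ)/def2-SVP, with a margin of 1.4 kcal/mol, that span's farthest reach from its median; that margin is on the change of level alone. This step by the rule: -38.2 kcal/mol less 8.5 kcal/mol comes to -46.7 kcal/mol, against -45.6 kcal/mol at B3LYP-D3(BJ)/def2-SVP; the two values lie 1.1 kcal/mol apart, inside the margin; taken over unchanged, the value at B3LYP/def2-SVP would lie 7.4 kcal/mol from the one at B3LYP-D3(BJ)/def2-SVP.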